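On seeing the structures, the forecaster thought of a three-membered ring that opens while a group shifts from one ring carbon to its neighbour. The reactant `C[C:5]1([C:3](=O)O)[C:2](=O)[CH:4]1C` is a ring of three carbons, C2, C4 and C5. C2 bears the ring's carbonyl oxygen, C4 bears a hydrogen and a methyl group, and C5 bears a methyl group and the carboxylic acid carbon C3. The product `C[C:5](=[C:2]=O)[CH:4](C)[C:3](=O)O` is an open chain in which C2 is bonded only to its oxygen and to C5, and in which C3 stands on C4. Between the two drawings C4-C2 breaks, C3-C5 breaks and C4-C3 forms; C5-C2 rises to a double bond. The four reacting atoms form a ring of four atoms at the saddle point.

The forecaster reasoned that the shift of the acid group keeps the electron count balanced. It reasoned that C4 would be left with excess electrons and C5 with a deficit, so the acid carbon should bridge both carbons at the saddle point. The forecaster argued that the methyl groups would support positive character at C5. The forecaster judged the acid group a reasonable migrating group, since its carbonyl could take up electron density in the bridged arrangement. It thought that shifting a heavy group while a ring bond breaks should be costly, and it expected the opening of the small ring and the new cumulated double bonds to repay only part of that cost. For the geometry, the forecaster pictured C3 between C5 and C4. It reasoned that the ring bond C4-C2 would have to be largely broken before the bridge could be set up, so both C4-C2 and C4-C3 should be strongly stretched contacts of equal length. The forecaster concluded that bond making and bond breaking would be equally advanced and that the transition state should be central.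

The geometry of the saddle point comes next. The calculation gives lengths of 1.57 Å for C4-C2 and 1.76 Å for C3-C5 and 1.66 Å for C4-C3 at the transition state. For what follows, the bond orders are of Wiberg's kind, in the IAO basis and the charges are IAO charges, at B3LYP-D3(BJ)/def2-SVP on the data set's geometries. At the saddle point the calculation finds C4-C2 with a bond order of 0.78 at the transition state, C3-C5 with a bond order of 0.59 and C4-C3 with a bond order of 0.68. The ring bond that remains appears as C5-C2 with a bond order of 1.18. On how far each bond has changed: C4-C2 has made 21% of its change in bond order, and C3-C5 has made 39% of its change in bond order. For the new bond, C4-C3 has made 73% of its change in bond order. On the new bond and the ring bond: at the transition state, C4-C3 is further along than C4-C2. On the new bond and the old bond of the acid carbon: C4-C3 is further along than C3-C5 at the transition state. The forecast that bond making and bond breaking would be equally advanced therefore does not hold. Over all of them, the three forming and breaking bonds have made 44% of their change in bond order on average at the transition state. The charges show C4 with a charge of -0.13 e and C5 with a charge of -0.04 e. The two carbonyl carbons appear as C3 with a charge of 0.47 e and C2 with a charge of 0.37 e.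

The question of height remains, and energies are given in electronic energy at B3LYP-D3/TZVP in the gas phase, unless something else is named, and a barrier is counted from the reactant as the data set optimised it on its own. Bond orders and charges are ours, at B3LYP-D3(BJ)/def2-SVP on the geometries of the RGD1 data set; the energies are that set's own, at B3LYP-D3/TZVP; the set assigned the saddle point to this reaction with a trained classifier, and it reports no path followed from it at a DFT level. The data set lists this step in the opposite direction: the side told here as the reactant is the one that it lists as the product, and the barrier told here is counted from the data set's own energies of the saddle point and of that side. For the ring opening with its shift the calculation gives a barrier of 62.5 kcal/mol in electronic energy at B3LYP-D3/TZVP in the gas phase (above the reactant as the data set optimised it on its own). Between the two sides it gives a -17.8 kcal/mol reaction energy in electronic energy at B3LYP-D3/TZVP in the gas phase (between the molecules of the two sides, each as the data set optimised it on its own). For the way back it gives a reverse barrier in electronic energy at B3LYP-D3/TZVP in the gas phase (above the product as the data set optimised it on its own) that comes to 80.3 kcal/mol.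

On the barrier: the blind forecast of 48.0 kcal/mol for the barrier in electronic energy at B3LYP-D3/TZVP in the gas phase (above the reactant as the data set optimised it on its own) was 14.5 kcal/mol too low. On the ring bond: the blind forecast of 2.10 Å for C4-C2 at the transition state was 0.53 Å too long. On the new bond: the forecast of 2.10 Å for C4-C3 was 0.44 Å too long. On the position of the saddle point: the blind forecast that the transition state would be central holds: the transition state is central.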